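`n1ccccc1NS(=O)(c1ccc(/N=N/c2cc([c:2](c(C)c2)[NH:5][C:4]([CH3:3])=[O:1])C)cc1)=O`

We begin at the bond C4-N5, which joins the acetyl carbonyl to the nitrogen on an aromatic ring. Here is the whole molecule on the board: `n1ccccc1NS(=O)(c1ccc(/N=N/c2cc([c:2](c(C)c2)[NH:5][C:4]([CH3:3])=[O:1])C)cc1)=O`. What happens here is a turn around the carbon-nitrogen bond of an N-aryl amide. On C4 we find O1 and the methyl carbon C3, and on N5 we find H5 and the ring carbon C2. Each ring carbon beside C2 carries a methyl group, and the ring carbon opposite C2 carries the azo link, which leads to another benzene ring, then a sulfonamide, then a pyridine ring. Both energies and geometries rest on OrbMol v2, a neural network potential. We ask ourselves a few things. Which group shares the side of O1 at each end of the turn? How does the amide bond respond on the way over? Does the nitrogen stay planar at the top? Do the bonds on C4 take part, and does the aromatic ring stay still? We take the two ends first. The side of O1 is held by C2 in the first minimum and by H5 in the second minimum. At the transition state the dihedral angle O1-C4-N5-H5 comes to 55°; it is about 170° in the first minimum and about 5° in the second minimum. The torsion angle O1-C4-N5-C2 reads -73° at the saddle, against about 5° in the first minimum and about 180° in the second minimum. At the transition state both groups on N5 lean toward O1, one on each face of the carbonyl plane. Now we look at the turning bond and its nitrogen. C4-N5 comes to 1.45 Å at the saddle, against 1.38 Å in the first minimum and 1.37 Å in the second minimum. The sum of the three bond angles at N5 reads about 340° at the saddle point, against 357° in the first minimum and 360° in the second minimum. We check the two bystanders on C4. In the first minimum C4-O1 is 1.21 Å, at the transition state 1.20 Å, in the second minimum 1.22 Å. In the first minimum C4-C3 is 1.51 Å, at the saddle point 1.50 Å, in the second minimum 1.51 Å. The potential aims to copy ωB97M-V/def2-TZVPD. Our eyes go to the aromatic ring next. N5-C2 turns as well on the way. Now we turn to the energies. Energies are gas-phase electronic energy, counted from the starting form. Leaving the first minimum, we face a climb of 16.4 kcal/mol to the saddle point. The path was followed from a single initial conformer. The step ends 1.2 kcal/mol above its start. The second minimum, for its part, faces 15.2 kcal/mol for the reverse step. Just one of the two ways over the top was calculated.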